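Take a look at this ring before anything else: `C[Si](C)(C)O[C:8]1=[C:3](C)[CH2:6][S@:7](=O)[O:1][CH2:5]1`. You count six ring atoms: C8, C3, C6, S7, O1 and C5. What sits on or next to them? C8 carries the trimethylsiloxy group through its oxygen, C3 carries a methyl group, and a double bond joins C3 to C8. C6 and C5 are methylene carbons, C6 bonded to S7 and C5 bonded to O1. S7 also bears a second oxygen, double-bonded to it, and that oxygen lies outside the ring.

Now, what has to happen? You can read it off the reaction as drawn: `C[Si](C)(C)O[C:8]1=[C:3](C)[CH2:6][S@:7](=O)[O:1][CH2:5]1>>C[Si](C)(C)O[C:8]([C:3](C)=[CH2:6])=[CH2:5].O=[S:7]=[O:1]`. C6-S7 breaks and C5-O1 breaks in the same step. C3-C8 drops to a single bond. C6-C3 rises to a double bond, C8-C5 rises to a double bond, and O1-S7 rises to a double bond. Out come the diene `C=C(C)C(=C)O[Si](C)(C)C` and sulfur dioxide, `O=S=O`. At the transition state the reacting atoms form a ring of six atoms.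

So where is the fork, if the bonds are the same on both paths? It lies at S7, in whether the oxygen outside the ring sits endo or exo at the transition state. The exo path is drawn from `CC1=C(O[Si](C)(C)C)CO[S@@](=O)C1`, the endo path from `CC1=C(O[Si](C)(C)C)CO[S@](=O)C1`, but these two rings are mirror images, and either enantiomer can take either path. Both paths end in the same two molecules.

What would you expect from the structures alone? The forecaster reasoned that the comparison should come down to the two transition states. The forecaster expected that the sulfinyl oxygen, placed endo, would interact with the developing pi system of the diene. It reasoned that the exo arrangement would turn the sulfur lone pair toward the diene, and that this would be repulsive. The forecaster judged that the endo path would have the lower barrier, and it guessed a figure for the gap.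

The level is ωB97M-V/def2-TZVP//B3LYP-D3(BJ)/def2-SVP in the gas phase and the energies are given in electronic energy, unless something else is named; a barrier is counted from the reactant at its lowest located minimum. The blind forecast that the endo path would have the lower barrier holds: the barrier in electronic energy above the reactant at its lowest located minimum at ωB97M-V/def2-TZVP//B3LYP-D3(BJ)/def2-SVP in the gas phase on the endo path, 24.0 kcal/mol, is lower than that on the exo path, 28.1 kcal/mol. On the size of the gap, the blind forecast of 1.5 kcal/mol for the gap by which the endo path would lie below the other, both barriers taken in electronic energy above the reactant at its lowest located minimum at ωB97M-V/def2-TZVP//B3LYP-D3(BJ)/def2-SVP in the gas phase, came out 2.6 kcal/mol too small.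

Set the two paths side by side: the barrier in electronic energy above the reactant at its lowest located minimum at ωB97M-V/def2-TZVP//B3LYP-D3(BJ)/def2-SVP in the gas phase of the exo path lies 4.1 kcal/mol above that of the endo path. The endo path is favoured over the exo path, of the paths computed. Here is a second pair of barriers to set beside these: the barrier in electronic energy above the reactant at its lowest located minimum at B3LYP-D3(BJ)/def2-SVP in the gas phase on the endo path, 18.0 kcal/mol, is lower than that on the exo path, 22.0 kcal/mol. And the two ends of the reaction? The reaction energy in electronic energy between the separate, relaxed molecules of the two sides at ωB97M-V/def2-TZVP//B3LYP-D3(BJ)/def2-SVP in the gas phase on the endo path, 10.0 kcal/mol, and that on the exo path, 10.0 kcal/mol, are about the same.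

Next, the transition states themselves, and one convention for them: by bond order is meant the Wiberg bond order in the IAO basis, at B3LYP-D3(BJ)/def2-SVP. Where on the path do they sit? The transition state is central in both paths. How far have the two breaking bonds come by then? The mean share of their change in bond order that the two breaking bonds have made at the endo transition state, 53%, and that at the exo transition state, 52%, are about the same. You then see a synchronicity of 0.88 at the endo transition state and a synchronicity of 0.93 at the exo transition state.

What about the distances? You find 2.19 Å for C6-S7 and 2.00 Å for C5-O1 at the endo transition state, and then 2.27 Å for C6-S7 and 1.97 Å for C5-O1 at the exo transition state. Take the bond to sulfur on its own: C6-S7 at the exo transition state, 2.27 Å, is longer than that bond at the endo transition state, 2.19 Å. Does the C6-S7 distance at the transition state go along with the barrier here?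

In this pair the lower barrier in electronic energy above the reactant at its lowest located minimum at ωB97M-V/def2-TZVP//B3LYP-D3(BJ)/def2-SVP in the gas phase goes with the shorter C6-S7 distance at the transition state.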